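`C[N+:8](C)([O-:4])[CH2:1]/[CH:7]=[CH:3]/c1ccccc1Cl>>C[N:8](C)[O:4][C@H:3](c1ccccc1Cl)[CH:7]=[CH2:1]`

`C[N+:8](C)([O-:4])[CH2:1]/[CH:7]=[CH:3]/C1CC1>>C[N:8](C)[O:4][C@@H:3](C1CC1)[CH:7]=[CH2:1]`

Taken from left to right as drawn, each of the two reactions is a [2,3]-Meisenheimer rearrangement of an allylic amine oxide.

Both members share one reacting frame on the left-hand side: an amine oxide in which N8 bears two methyl groups, the oxygen O4 and the methylene carbon C1, with C1 bonded to C7 and a double bond joining C7 to C3. There N8 carries a formal positive charge and O4 a formal negative charge. The right-hand side of each reaction is an uncharged molecule in which O4 stands between N8 and C3, and C1 is a terminal methylene carbon. In both reactions the bond C3-O4 forms and C1-N8 breaks. C3-C7 drops to a single bond, and C7-C1 rises to a double bond. C3 is a stereocentre on the right-hand side.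

The one group that is changed is the substituent on C3: a 2-chlorophenyl ring in the 2-chlorophenyl member, a cyclopropyl ring in the cyclopropyl member. On both sides that group is bonded directly to C3, an atom whose bonds change: on the left-hand side C3 is one end of the double bond, and on the right-hand side it also bears O4. In the 2-chlorophenyl member the chlorine stands on the ring carbon adjacent to the one bonded to C3.

Only the level changes; the reaction energies stay electronic and in the gas phase; structures are not part of the comparison: reactants and products are those optimised at B3LYP-D3(BJ)/def2-SVP for both levels; two reaction energies within 1.0 kcal/mol of each other are too close to call; otherwise the more negative one is named as the lower; a reaction energy is, for both members, the difference between the reactant and the product, each at its lowest located minimum, left-hand side subtracted from right-hand side.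

At B3LYP-D3(BJ)/def2-SVP, -13.8 kcal/mol is computed as the reaction energy of the 2-chlorophenyl member, -14.2 kcal/mol as that of the cyclopropyl member: a difference of 0.4 kcal/mol, too close to call.

At ωB97M-V/def2-TZVP the 2-chlorophenyl member shows a reaction energy of -11.2 kcal/mol, the cyclopropyl member one of -12.3 kcal/mol; the difference comes to 1.1 kcal/mol, and the lower value belongs to the cyclopropyl member.

The difference, the cyclopropyl member's reaction energy less the 2-chlorophenyl member's, is itself a reaction energy: that of a formal exchange, the cyclopropyl member's reaction run forwards and the 2-chlorophenyl member's run backwards.

The shifts from B3LYP-D3(BJ)/def2-SVP to ωB97M-V/def2-TZVP are +2.6 kcal/mol (the 2-chlorophenyl member) and +1.9 kcal/mol (the cyclopropyl member); that takes the difference from -0.4 kcal/mol to -1.1 kcal/mol: a change of 0.7 kcal/mol.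

From 81 reactions of this class 128 pairs were formed and counted: a reaction energy shifts by 2.7 kcal/mol in the median, a difference by 0.7 kcal/mol (sizes only); eight in ten differences change by 1.2 kcal/mol at most; 81 pairs can be ranked at B3LYP-D3(BJ)/def2-SVP, and at ωB97M-V/def2-TZVP the ranking is unchanged in 63, reversed in none and lost, as too close, in 18; this pair is one of the pairs counted for the class.

If a further pair from the class is to be judged, no correction is applied: the difference at B3LYP-D3(BJ)/def2-SVP is taken over at ωB97M-V/def2-TZVP, and eight times out of ten that misses by 1.2 kcal/mol or less; the lower member stays the lower in 63 of 81 pairs that can be ranked; a difference changes by 0.7 kcal/mol in the median, a reaction energy on its own shifts by 2.7 kcal/mol: at least twice as much; agreement between the two settings is counted; the accuracy of either level is a separate matter.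

Held against that rule, this pair's difference changes by 0.7 kcal/mol, within the rule's 1.2 kcal/mol; the call is too close at B3LYP-D3(BJ)/def2-SVP; at ωB97M-V/def2-TZVP the lower reaction energy belongs to the cyclopropyl member.

How often such an estimate holds was counted on some computed cases of the class; for further cases it may hold less often.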